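Structures first; I read them as drawn. The diene `Br[C:9]([CH:6]=[CH2:3])=[CH2:8]` carries a bromine on C9, right next to its methylene end C8. Its other end is C3, joined to C6, and C6 bears only hydrogen. The aldehyde `Brc1ccc(C[CH:5]=[O:2])cc1` offers C5 and O2 as its carbonyl, and on C5 sits a single methylene bearing a 4-bromophenyl ring. In the benzyl member the aldehyde is `c1ccc(CC[CH:5]=[O:2])cc1`: C5 carries two methylenes in a row and then a plain phenyl ring.

The reaction as drawn for the 4-bromophenyl member is `Br[C:9]([CH:6]=[CH2:3])=[CH2:8].Brc1ccc(C[CH:5]=[O:2])cc1>>Brc1ccc(C[C@H:5]2[CH2:8][C:9](Br)=[CH:6][CH2:3][O:2]2)cc1`. C8-C5 forms and C3-O2 forms. C5-O2, C3-C6 and C8-C9 each drop to a single bond, and C9-C6 rises to a double bond. So a six-membered ring closes, made of O2, C3, C6, C9, C8 and C5. The diene is the same in both members. The one change is the chain on C5, an atom that gains a bond.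

The forecaster reasoned that an aryl ring one carbon from the carbonyl would pull electron density from C5. The forecaster expected the bromine on that ring to add a further mild withdrawal. It reasoned that C5 would then be a better acceptor toward C8. With a second methylene in the chain, the phenyl ring would be too far off to pull much. The forecaster expected that aldehyde to behave like a simple alkyl aldehyde. It expected the 4-bromophenyl member to have the lower barrier, and it guessed the size of the gap.

Here the level is ωB97M-V/def2-TZVP//B3LYP-D3(BJ)/def2-SVP in the gas phase, energies are told in electronic energy and a barrier is measured from the separated molecules, save where something else is named. Each member's transition state is the exo one; the endo paths are not compared here. On the ranking of the two barriers, the blind forecast that the 4-bromophenyl member would have the lower barrier holds: the barrier in electronic energy above the separated molecules at ωB97M-V/def2-TZVP//B3LYP-D3(BJ)/def2-SVP in the gas phase for the benzyl member, 26.9 kcal/mol, is higher than that for the 4-bromophenyl member, 23.1 kcal/mol. The blind forecast of 1.3 kcal/mol for the gap by which the 4-bromophenyl member would lie below the other, both barriers taken in electronic energy above the separated molecules at ωB97M-V/def2-TZVP//B3LYP-D3(BJ)/def2-SVP in the gas phase, came out 2.5 kcal/mol too small. With the chain on C5 as the one change, the barrier in electronic energy above the separated molecules at ωB97M-V/def2-TZVP//B3LYP-D3(BJ)/def2-SVP in the gas phase of the 4-bromophenyl member lies 3.8 kcal/mol below that of the benzyl member.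

I turn to the two transition states and take one thing at a time. C5 carries the varied chain, and C5 is one end of C8-C5. I ask about C8-C5, then about C3-O2, then about the charges on the four atoms at the ends of these two bonds. By bond order is meant the Wiberg bond order in the IAO basis, by charge the IAO charge, at B3LYP-D3(BJ)/def2-SVP. The two members are about the same in the share of its change in bond order that C8-C5 has made, the share of its change in bond order that C3-O2 has made, the charge on C8, the charge on C3, the charge on C5 and the charge on O2, all at the transition state. For the position along the path, the transition state is central in both members.

Now the end of the step, where each member has its closed ring. The reaction energy in electronic energy between the separate, relaxed molecules of the two sides at ωB97M-V/def2-TZVP//B3LYP-D3(BJ)/def2-SVP in the gas phase for the benzyl member, -30.0 kcal/mol, and that for the 4-bromophenyl member, -30.3 kcal/mol, are about the same. A final look at the two barriers: the barrier in electronic energy above the separated molecules at B3LYP-D3(BJ)/def2-SVP in the gas phase for the 4-bromophenyl member, 17.1 kcal/mol, is lower than that for the benzyl member, 21.2 kcal/mol.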